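At the reactant end of the path, two molecules of the same ketene stand as a pair, and every bond is still as drawn on the left of this scheme: `O=[C:7]=[CH:9]Cl.O=[C:8]=[CH:2]Cl>>O=[C:7]1[C@@H:9](Cl)[C:8](=O)[C@@H:2]1Cl`. As drawn, from left to right, this step is a [2+2] cycloaddition of two ketenes to a cyclobutane-1,3-dione.

Take the two partners one at a time. In the molecule labelled with C7 and C9, C7 is the ketene carbon: it carries a doubly bonded oxygen and a double bond to C9, and nothing else. C9 is the other carbon of that unit, and it carries one chlorine and one hydrogen. The second molecule is the same compound under new labels. C8 is its ketene carbon, with a doubly bonded oxygen and a double bond to C2, and C2 carries one chlorine and one hydrogen. Chemically the two partners are identical, and the labels alone tell them apart.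

The connections cross over: the chlorine-bearing carbon of each molecule ends up on the ketene carbon of the other. C9-C8 forms as a new bond, and C7-C2 forms as a new bond, so two carbon-carbon bonds appear between the partners. C9-C7 drops to a single bond, and so does C2-C8. No bond is cut outright: every atom stays attached to the neighbours it started with, and the carbon-oxygen double bonds on C7 and C8 are drawn the same on both sides of the scheme.

Now read round the product. The atoms run C7, C9, C8, C2 and back to C7, which makes a four-membered carbon ring. Carbonyl carbons and chlorine-bearing carbons alternate round it, so C7 and C8 stand across the ring from each other, as do C9 and C2. Each of C7 and C8 now holds its oxygen and two ring carbons. Each of C9 and C2 holds a chlorine, a hydrogen and two ring carbons, and the drawn product carries a defined configuration at both of these centres.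

As for what the step bears at its reacting atoms, chlorine and hydrogen sit on C9 and on C2, and oxygen is the one substituent on C7 and on C8.

A bond's progress is the share made of its change in Wiberg bond order from end to end of the path; the energies, electronic, in the gas phase, at B3LYP-D3(BJ)/def2-SVP, count from the complex of the two partners. This step's barrier is 15.7 kcal/mol and its reaction energy -28.2 kcal/mol. The saddle point in numbers: C9-C8 1.80 Å (bond order 0.55) and C7-C2 2.77 Å (bond order 0.10). At the saddle point the two forming bonds have come 35% of their way on the mean; its class, 68 steps computed alike, has a median of 39%, with eight of ten from 29% to 47%: this step lies inside that span. Cut in two at their median reaction energy, -27.8 kcal/mol, these steps part so: the more downhill half has its saddle points at a median of 33%, the other half at 43%: in this class the bonds have come less far at the saddle points of the more downhill steps; this step is of the more downhill half. Three classes computed alike, in the order of their median reaction energies, each with that median and with the median of how far the bonds have come at its saddle points: 65 steps of the kind a loss of carbon dioxide from a dioxazolone to an isocyanate (the Lossen type): -46.0 kcal/mol, 45%; this step's own class, 68 steps: -27.8 kcal/mol, 39%; 58 steps of the kind a 1,5-electrocyclisation of a vinyldiazo compound to a 3H-pyrazole: -2.4 kcal/mol, 41%. In 99 of every 100 steps of this step's class the bond that stands in C9-C8's place is further along at the saddle point than the one in C7-C2's, in 1 the other way round; in 0 the two are level or no call can be made; in this step C9-C8 is the further along. Within 10 points of the median of this step's class: there lie eight of ten or more of its steps, and so much a next step of the class has to allow for; less far the more downhill that next step is. At the more reliable ωB97M-V/def2-TZVP the median reaction energy for the 1,5-electrocyclisation of a vinyldiazo compound to a 3H-pyrazole would be about -9 kcal/mol in place of -2.4 kcal/mol.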